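`c1coc([C:10]2=[CH:4][C:1](=[O:9])[C:6](=[O:8])[O:5]2)c1`

Bonds to make: none between atoms that start apart; bonds to break: O5-C6 and C6-C1, in `c1coc([C:10]2=[CH:4][C:1](=[O:9])[C:6](=[O:8])[O:5]2)c1>>c1coc([C:10]([CH:4]=[C:1]=[O:9])=[O:5])c1.[C-:6]#[O+:8]`. As drawn, from left to right, this step is a loss of carbon monoxide from a furan-2,3-dione to an alpha-oxoketene.

The left side is one molecule, `[O:9]=[C:1]1[CH:4]=[C:10](c2ccco2)[O:5][C:6]1=[O:8]`: a five-membered ring of four carbons and one oxygen, with a furan ring as its one substituent. In the labels, C10 holds that furan ring, bonded through the furan carbon next to the furan oxygen, and C10 is also bonded to the ring oxygen O5 and to C4. C4 bears the one hydrogen of the ring. C1 bears the carbonyl oxygen O9, and C6 bears the carbonyl oxygen O8.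

The right side has two molecules. `[O:9]=[C:1]=[CH:4][C:10](=[O:5])c1ccco1` is an open chain: the furan ring on C10, then C4 with its hydrogen, then C1 with O9 at the end. `[C-:6]#[O+:8]` is carbon monoxide, made of C6 and O8, drawn with a formal minus charge on C6 and a formal plus charge on O8.

As drawn, O5-C10 rises to a double bond, C4-C10 drops to a single bond, and C1-C4 rises to a double bond. C6-O8 rises to a triple bond.

Reaction energies are differences between the separate, relaxed molecules of the two sides; the comparison is of electronic energies in the gas phase; the geometries come from B3LYP-D3(BJ)/def2-SVP and stay the same at both levels. This step's reaction energy is 21.4 kcal/mol at B3LYP-D3(BJ)/def2-SVP and 13.2 kcal/mol at ωB97M-V/def2-TZVP, a shift of -8.2 kcal/mol. Among the 350 steps counted for this class, the shift has a median of -8.0 kcal/mol, eight of ten from -8.7 kcal/mol to -6.3 kcal/mol; this step, one of those counted, lies inside that span. For a further step of this class, take 8.0 kcal/mol off the value at B3LYP-D3(BJ)/def2-SVP, and the result estimates its reaction energy at ωB97M-V/def2-TZVP, usually to within 1.7 kcal/mol, that span's farthest reach from its median; that margin is on the change of level alone. Worked on this step, 21.4 kcal/mol less 8.0 kcal/mol makes 13.4 kcal/mol; the calculation at ωB97M-V/def2-TZVP has 13.2 kcal/mol, 0.2 kcal/mol away, inside the margin.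

How often such an estimate holds was counted on some computed cases of the class; for further cases it may hold less often.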